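Take the step as it stands on the board: `Fc1cc(F)cc(-c2ccc[c:3]([N+:9]#[C-:7])c2)c1>>Fc1cc(F)cc(-c2ccc[c:3]([C:7]#[N:9])c2)c1`.

As drawn, from left to right, this step is a rearrangement of an isocyanide to a nitrile.

What has to be made and what has to be broken? C3-C7 forms, a new bond between a ring carbon and the terminal carbon of the group. C3-N9 breaks, the bond that ties the nitrogen to the ring. Both bonds have C3 at one end.

What is the molecule on the left? You have `[C-:7]#[N+:9][c:3]1cccc(-c2cc(F)cc(F)c2)c1`, two six-membered carbon rings joined by a single bond. One ring carries two fluorine atoms, each meta to the bond between the rings. The other ring carries the isocyano group at C3, and C3 stands meta to that same bond. Look at the group: C3 is bonded to N9, N9 carries a formal positive charge and a triple bond to C7, and C7 carries a formal negative charge and ends the chain.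

And on the right? You have `[N:9]#[C:7][c:3]1cccc(-c2cc(F)cc(F)c2)c1`, where a cyano group stands at C3. Here C3 is bonded to C7, C7 has a triple bond to N9, N9 ends the chain, and neither atom carries a formal charge.

What else sits at the reacting atoms? At C3 the two other neighbours are ring carbons, each bearing a hydrogen.

A reaction energy is the difference between the reactant and the product, each at its lowest located minimum; only the level of the energy changes: the geometries are those of B3LYP-D3(BJ)/def2-SVP; electronic energies in the gas phase are used throughout.

The reaction energy of this step is -19.1 kcal/mol at B3LYP-D3(BJ)/def2-SVP, -20.8 kcal/mol at B3LYP-D3(BJ)/def2-TZVP; that is a shift of -1.7 kcal/mol.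

For this class (192 counted steps), the shift has its median at -1.6 kcal/mol; -1.7 kcal/mol to -1.3 kcal/mol holds eight of ten; this step, one of those counted, lies at the lower end of that span.

On a further step of the class, take 1.6 kcal/mol off the value at B3LYP-D3(BJ)/def2-SVP, and the result estimates its reaction energy at B3LYP-D3(BJ)/def2-TZVP, give or take 0.3 kcal/mol, as far as that span reaches from the median; the margin is on the shift between the two levels alone, not on how accurate either level is.

For this step the rule yields -19.1 kcal/mol less 1.6 kcal/mol, that is -20.7 kcal/mol, against -20.8 kcal/mol at B3LYP-D3(BJ)/def2-TZVP; the difference, 0.1 kcal/mol, is inside the margin.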